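The reacting atoms of `COC[C:3](=[O:2])[CH2:8][B:1](OC)OC` form a short chain. Boron B1 carries two methoxy groups and is bonded to the methylene carbon C8, which bears two hydrogens. C8 is bonded to the carbonyl carbon C3, and the remaining substituent on C3 is a methoxymethyl group. The carbonyl oxygen O2 is bonded only to C3, and B1, with three neighbours as drawn, has C8 and two oxygens around it. The reaction with its labelled atoms is `COC[C:3](=[O:2])[CH2:8][B:1](OC)OC>>COC[C:3]([O:2][B:1](OC)OC)=[CH2:8]`. As drawn, from left to right, this step is a 1,3-shift of boron from carbon to oxygen in an alpha-boryl ketone. Two drawn sigma bonds are involved: the B1-C8 bond breaks and the B1-O2 bond forms. The bonds of the chain between them change as well: C8-C3 rises to a double bond, and C3-O2 drops to a single bond. In the product, `[CH2:8]=[C:3](COC)[O:2][B:1](OC)OC`, the new features are a terminal methylene carbon C8 doubly bonded to C3 and a bridging oxygen O2 that joins C3 to B1, which now bears three oxygens. Geometries from B3LYP-D3(BJ)/def2-SVP; on them electronic energies in the gas phase, barriers from the reactant at its lowest located minimum. 30.4 kcal/mol at B3LYP-D3(BJ)/def2-SVP, 31.5 kcal/mol at B3LYP-D3(BJ)/def2-TZVP: this step's barrier moves by +1.1 kcal/mol between the two. Its class, 65 steps computed alike, has a median of +1.4 kcal/mol for that change, with eight of ten from +0.7 kcal/mol to +1.7 kcal/mol: this step lies inside that span. For a next step of this class computed alike, add the class's median to its barrier at B3LYP-D3(BJ)/def2-SVP and allow 0.7 kcal/mol either way for the barrier at B3LYP-D3(BJ)/def2-TZVP: eight of ten or more of the counted steps lay inside. With nothing added this step's barrier at B3LYP-D3(BJ)/def2-SVP lies 1.1 kcal/mol from the one at B3LYP-D3(BJ)/def2-TZVP; the class's median brings it to 31.8 kcal/mol, which is 0.3 kcal/mol off: within the allowance. This step is one of the 65 steps counted.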